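A discussion of this case can open with the frontier orbital energies of the two reacting molecules, and these belong to the reaction as drawn: `O=C1CC[N+:4](=[CH2:6])[N-:2]1.COC[N:3]=[CH2:9]>>COC[N:3]1[CH2:6][N:4]2CCC(=O)[N:2]2[CH2:9]1`. As drawn, from left to right, this step is a 1,3-dipolar cycloaddition of an azomethine imine to an imine. Partner A is `[CH2:6]=[N+:4]1CCC(=O)[N-:2]1`, which bears N2, N4 and C6, and partner B is `[CH2:9]=[N:3]COC`, which bears N3 and C9. The occupied and empty frontier levels of the first molecule are the HOMO of partner A at -6.2 eV at B3LYP-D3(BJ)/def2-SVP and the LUMO of partner A at -1.7 eV at B3LYP-D3(BJ)/def2-SVP. Its counterpart, partner B, has the HOMO of partner B at -6.9 eV at B3LYP-D3(BJ)/def2-SVP and the LUMO of partner B at -0.6 eV at B3LYP-D3(BJ)/def2-SVP. Which pairing of a filled orbital with an empty one has the narrower gap? The gap from the HOMO of partner A to the LUMO of partner B at B3LYP-D3(BJ)/def2-SVP, 5.6 eV, is larger than the gap from the HOMO of partner B to the LUMO of partner A at B3LYP-D3(BJ)/def2-SVP, 5.3 eV.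

The drawn structures then fix which bonds are in question. The methylene end C6 of partner A has to bond to N3 of partner B, and N2 of partner A has to bond to the methylene end C9 of partner B. Two bonds form, C6-N3 and N2-C9. C6-N4 drops to a single bond, as does N3-C9. Partner A carries a formal positive charge on N4 and a formal negative charge on N2, with the ring carbonyl group next to N2. The methoxymethyl group stands on N3. The product as drawn holds two five-membered rings that share a nitrogen-nitrogen bond.

By bond order is meant the Wiberg bond order in the IAO basis, by charge the IAO charge, at B3LYP-D3(BJ)/def2-SVP. How long are the new bonds at the saddle point, how far has each come, and where does that point lie between the two ends of the path? The optimised structure is endo and has 1.97 Å for C6-N3 and 2.13 Å for N2-C9 at the transition state. For scale, the path ends with C6-N3 measuring 1.46 Å at the product end of the path and N2-C9 measuring 1.46 Å. In the same structure the calculation finds C6-N3 with a bond order of 0.45 at the transition state and N2-C9 with a bond order of 0.36. The two bonds drawn double in the reactants appear as C6-N4 with a bond order of 1.37 and N3-C9 with a bond order of 1.53. On average the two forming bonds stand at 39% of their change in bond order, and the transition state is early. Along the path the bonds change in one stage.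

Which partner gives electrons at this point? Partner A holds a net charge of -0.01 e on partner A at the transition state, and partner B holds a net charge of 0.01 e on partner B at the transition state.

What does it cost to bend each partner into shape, and how high is the step as a whole? Unless something else is named, an energy here is an electronic energy with zero-point energy at ωB97X-D/def2-TZVP on geometries from B3LYP-D3(BJ)/def2-SVP in the gas phase, and a barrier is counted from the separated molecules. Partner A requires 15.9 kcal/mol of electronic energy to distort partner A into its transition-state shape at B3LYP-D3(BJ)/def2-SVP in the gas phase. Partner B requires 6.3 kcal/mol of electronic energy to distort partner B into its transition-state shape at B3LYP-D3(BJ)/def2-SVP in the gas phase. Against these costs stands an electronic interaction energy of -21.9 kcal/mol between the two distorted partners at the transition state at B3LYP-D3(BJ)/def2-SVP in the gas phase.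

How high, then, is the step? The calculation places it at an 8.3 kcal/mol barrier in electronic energy with zero-point energy above the separated molecules at ωB97X-D/def2-TZVP//B3LYP-D3(BJ)/def2-SVP in the gas phase. And where does the step end? Its end point is given by a reaction energy in electronic energy with zero-point energy between the separate, relaxed molecules of the two sides at ωB97X-D/def2-TZVP//B3LYP-D3(BJ)/def2-SVP in the gas phase that comes to -30.1 kcal/mol.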